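`C[CH-:1]/[NH+:7]=[N:6]/N.C=[CH:5]N`

The bonds of this reaction change within a ring of five atoms at the transition state: C1, N7, N6, C5 and H5. Three of them, C1, N7 and N6, belong to `C[CH-:1]/[NH+:7]=[N:6]/N`, drawn with a negative formal charge on C1 and a positive one on N7, and with a double bond between N7 and N6. The other two, C5 and H5, belong to `C=[CH:5]N`, where C5 is the alkene carbon that bears the amino group and H5 is the hydrogen on it. The labelled reaction is `C[CH-:1]/[NH+:7]=[N:6]/N.C=[CH:5]N>>C=[C:5](N)[N:6](N)[NH:7][CH2:1]C`.

Reading reactants against product gives the list of changes. C1-H5 forms, which turns the charged carbon into the methylene carbon of an ethyl group. N6-C5 forms, which joins the two molecules. C5-H5 breaks. The double bond of the alkene partner is drawn unchanged in `C=[C:5](N)[N:6](N)[NH:7][CH2:1]C`, and both formal charges are gone. The drawn double bond N6-N7 drops to a single bond.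

The drawn structures leave several matters open. Does the path run through an intermediate or through a single saddle point? Where in the course of the bond changes does that saddle point lie, and how high is it? How far has each of the three bonds come at that point?

Two conventions apply to everything below: bond orders are Wiberg bond orders in the IAO basis, and barriers are counted from the complex of the two partners; unless something else is named they are given in electronic energy, in the gas phase, at B3LYP-D3(BJ)/def2-SVP.

On the overall form of the path, the path runs in one stage. The path is followed here from the reactant end. The things to look at on the climb are the two gaps that must close, from H5 to C1 and from C5 to N6, and the bond that still holds H5 on C5: at 24% of the stretch of the path in which the bonds change the electronic energy at B3LYP-D3(BJ)/def2-SVP in the gas phase is 39.1 kcal/mol above the complex of the two partners, with C1-H5 at 1.81 Å (bond order 0.11), N6-C5 at 2.19 Å (0.18), C5-H5 at 1.11 Å (0.83).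

The next matter is the position of the saddle point. According to the calculation, the transition state comes at 45% of the stretch of the path in which the bonds change, and judged by how far the bond changes have come, the transition state is central. Its height is a 47.2 kcal/mol barrier in electronic energy above the complex of the two partners at B3LYP-D3(BJ)/def2-SVP in the gas phase. A single-point energy on the same geometry gives a 48.4 kcal/mol barrier in electronic energy above the complex of the two partners at ωB97M-V/def2-TZVP//B3LYP-D3(BJ)/def2-SVP in the gas phase.

How do the three bond changes stand relative to one another at this point? For the two new bonds, at the transition state, N6-C5 and C1-H5 are about equally far along. For the new bond to nitrogen and the bond that gives up the hydrogen, N6-C5 and C5-H5 are about equally far along at the transition state. The points of half change give a second view of the hydrogen: C1-H5 is half changed at 48% of the stretch of the path in which the bonds change, and C5-H5 is half changed at 48% of that stretch. For the remaining bond, N6-C5 is half changed at 51% of that stretch.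

What remains is the product end of the stretch, where the questions are where H5 now stands with respect to its two carbons and what separates C5 from N6: at 95% of the stretch of the path in which the bonds change the electronic energy at B3LYP-D3(BJ)/def2-SVP in the gas phase is 0.4 kcal/mol above the complex of the two partners, with C1-H5 at 1.11 Å (bond order 0.92), N6-C5 at 1.57 Å (0.91), C5-H5 at 2.16 Å (0.02).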